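`C[Si](C)(C)[N:9]=[N+:4]=[N-:7].C[C:1](C=O)=[CH2:5]>>C[Si](C)(C)[N:9]1[N:4]=[N:7][CH2:5][C@:1]1(C)C=O`

`C[Si](C)(C)[N:9]=[N+:4]=[N-:7].C[C:1](C)=[CH2:5]>>C[Si](C)(C)[N:9]1[N:4]=[N:7][CH2:5][C:1]1(C)C`

Read from left to right, both reactions drawn here are of one class: each is a 1,3-dipolar cycloaddition of an azide to an alkene.

Common to the formyl member and the methyl member are the azide and the methylene end of the alkene. The azide is trimethylsilyl azide: a silicon atom with three methyl groups is bonded to N9, the end of the chain N9, N4, N7, in which N4 carries the formal positive charge and N7 the formal negative charge. The alkene has its double bond between C1 and C5; C5 is the methylene end, and C1 carries one methyl group in both members. In both reactions two bonds form: N9-C1 and N7-C5. As drawn, no bond breaks: C1-C5 drops to a single bond, and N9-N4 drops to a single bond. The one group that is changed is the other substituent on C1: a formyl group in the formyl member, a methyl group in the methyl member. It sits directly on C1, an atom that gains a bond. Each product is a five-membered ring of N9, N4, N7, C5 and C1, a triazoline, with the trimethylsilyl group on N9. In the product of the formyl member, C1 is a stereocentre bearing a methyl and a formyl group; in that of the methyl member, C1 bears two methyl groups.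

Each structure is the one optimised in the gas phase, with the solvent model added by a single-point calculation; the two barriers have the same kind of zero: the separated molecules; two barriers that lie 1.0 kcal/mol or less apart count as too close to call; every barrier below is an electronic energy at B3LYP-D3(BJ)/def2-SVP. In the gas phase one finds a barrier of 13.0 kcal/mol for the formyl member and of 18.0 kcal/mol for the methyl member, a gap of 5.0 kcal/mol with the formyl member as the lower. The barriers in a conductor-like polarizable continuum model of toluene are 14.1 kcal/mol for the formyl member and 18.6 kcal/mol for the methyl member; between the two lies a gap of 4.5 kcal/mol, the formyl member being the lower. Between the gas phase and the conductor-like model of toluene the two barriers move by +1.1 kcal/mol (the formyl member) and +0.6 kcal/mol (the methyl member): the gap (the methyl member's barrier less the formyl member's) goes from +5.0 kcal/mol to +4.5 kcal/mol and so moves by 0.5 kcal/mol. Taking the counted pairs of the class together, 490 pairs of 505 reactions, the sizes of the moves have these medians: 0.8 kcal/mol for a barrier, 0.3 kcal/mol for a gap; for eight of ten gaps the move is 0.6 kcal/mol or less; 278 of the pairs have a gap that is called in the gas phase: in the conductor-like model of toluene the order is kept in 253 of these, turned round in none and too close to call in 25; this pair is among those counted. For a further pair of this class, the gap in the gas phase stands for the gap in the conductor-like model of toluene, give or take 0.6 kcal/mol in eight cases of ten; a barrier by itself moves by 0.8 kcal/mol in the median, at least twice as far as a gap (0.3 kcal/mol); none of these numbers says how accurate the continuum model is. Here the gap moves by 0.5 kcal/mol, which is within the allowance of 0.6 kcal/mol; and the order stands: the lower barrier is the formyl member's in the gas phase and in the conductor-like model of toluene.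

How often such an estimate holds was counted on some computed cases of the class; for further cases it may hold less often.

Outside that comparison, on the same geometries, the more reliable ωB97M-V/def2-TZVP gives gas-phase barriers of 20.0 kcal/mol for the formyl member and 24.1 kcal/mol for the methyl member.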